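The forecaster could see the structures and the bonds that change, and it could see no number from the calculation. It had no energy, no length and no charge to go on. What lay on the page was this step: `C[CH:2]=[N+:8]=[N-:9].c1cncc(C[C:3]#[CH:4])c1>>C[C@@H:2]1[N:8]=[N:9][CH:4]=[C:3]1Cc1cccnc1`.

The step drawn here, read from left to right, is a 1,3-dipolar cycloaddition of a diazo compound to an alkyne.

Partner A is `C[CH:2]=[N+:8]=[N-:9]`, which bears C2, N8 and N9, and partner B is `[CH:4]#[C:3]Cc1cccnc1`, which bears C3 and C4.

Reading the drawing is easy enough. C2 carries a methyl group and one hydrogen. C4 carries only a hydrogen, and C3 carries a methylene link to a pyridine ring. Two bonds form, C2-C3 and N9-C4, so a ring of five atoms closes. In the drawing, C2-N8 drops to a single bond, and C3-C4 drops from a triple to a double bond.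

The forecaster reasoned that the methyl group on C2 would make partner A a better donor. It thought that the methylene link would cut the pyridine ring off from the triple bond, and that the alkyne would get no conjugative help from it. The forecaster concluded that a better donor and a plain alkyne would between them decide the height of the barrier. For the two new contacts, the forecaster judged C2 to be the more nucleophilic end of partner A. It judged C3 to be the more electrophilic alkyne carbon. It expected C2-C3 to be the shorter contact at the transition state, and N9-C4 the longer one. The forecaster pictured a strongly exothermic ring closure. It expected an early transition state for that closure, with both new bonds still long and the two partners bent only slightly.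

Now to the computed structures. The saddle point has a single imaginary frequency of 464i cm-1, and the path runs in one stage.

The optimised structure has C2-C3 measuring 2.27 Å at the transition state. The forecast of 2.25 Å for C2-C3 turned out 0.02 Å too short, which counts as a hit.

The same structure has N9-C4 measuring 2.31 Å. The forecast of 2.45 Å for N9-C4 turned out 0.14 Å too long, which counts as a hit.

For comparison, the finished ring has C2-C3 measuring 1.50 Å at the product end of the path and N9-C4 measuring 1.43 Å.

Distances are one measure, and bond orders are another. By bond order is meant the Wiberg bond order in the IAO basis, by charge the IAO charge, at B3LYP-D3(BJ)/def2-SVP. The new bonds appear at the saddle point as C2-C3 with a bond order of 0.29 at the transition state and N9-C4 with a bond order of 0.26. Among the bonds already present, the calculation has C2-N8 with a bond order of 1.30, C3-C4 with a bond order of 2.57 and N8-N9 with a bond order of 2.29.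

How far have the two new bonds come? C2-C3 stands at 29% of its change in bond order, and N9-C4 stands at 24% of its change in bond order. On average the two forming bonds stand at 26% of their change in bond order. On the position of the saddle point along the path, the blind forecast that the transition state would be early holds: the transition state is early.

Energies come next, and they need a convention. Unless something else is named, an energy here is an electronic energy at ωB97M-V/def2-TZVP on geometries from B3LYP-D3(BJ)/def2-SVP in the gas phase and a barrier is counted from the separated molecules.

Bending each molecule into its saddle-point shape has a price. The electronic distortion energy of partner A at B3LYP-D3(BJ)/def2-SVP in the gas phase, 16.2 kcal/mol, is larger than that of partner B, 10.3 kcal/mol. Against that stands an electronic interaction energy of -16.3 kcal/mol between the two distorted partners at the transition state at B3LYP-D3(BJ)/def2-SVP in the gas phase. The 16.2 kcal/mol of electronic energy to distort partner A, the 10.3 kcal/mol of electronic energy to distort partner B and the electronic interaction energy of -16.3 kcal/mol between them add up to the barrier of 10.2 kcal/mol in electronic energy above the separated molecules at B3LYP-D3(BJ)/def2-SVP in the gas phase.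

The frontier orbitals of the two molecules are the next thing to look at. The gap from the HOMO of partner B to the LUMO of partner A at B3LYP-D3(BJ)/def2-SVP, 5.8 eV, is larger than the gap from the HOMO of partner A to the LUMO of partner B at B3LYP-D3(BJ)/def2-SVP, 4.8 eV. Taking each molecule as a whole, partner A has given up 0.11 e of charge at the transition state, and partner B has taken up 0.11 e of charge at the transition state.

The step as a whole carries a -59.5 kcal/mol reaction energy in electronic energy between the separate, relaxed molecules of the two sides at ωB97M-V/def2-TZVP//B3LYP-D3(BJ)/def2-SVP in the gas phase.

That leaves the height of the climb. One set of structures, the saddle point and the minima on both sides as optimised at B3LYP-D3(BJ)/def2-SVP, gives a barrier in electronic energy above the separated molecules in the gas phase of 10.2 kcal/mol at B3LYP-D3(BJ)/def2-SVP, 9.5 kcal/mol at PBE0-D3(BJ)/def2-SVP, 13.0 kcal/mol at ωB97X-D/def2-SVP, 15.5 kcal/mol at ωB97X-D/def2-TZVP and 13.7 kcal/mol at ωB97M-V/def2-TZVP. The blind forecast of 13.0 kcal/mol for the barrier in electronic energy above the separated molecules at ωB97M-V/def2-TZVP//B3LYP-D3(BJ)/def2-SVP in the gas phase turned out 0.7 kcal/mol too low, which counts as a hit.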